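As drawn, the reactant `C[C@H:3]1[CH:1]=[C:2](c2ncco2)[CH2:4][N:6]=[N:8]1` carries two substituents: a methyl group on C3 and an oxazole ring on C2. The oxazole is attached through its carbon that stands between the ring oxygen and the ring nitrogen. C3 also bears one hydrogen and is a stereogenic centre, C1 bears one hydrogen, and C4 is an unsubstituted methylene carbon. The central ring of the molecule is six-membered, with four carbons and two adjacent nitrogens, and it holds one carbon-carbon double bond and one nitrogen-nitrogen double bond. The oxazole is a separate, five-membered ring joined to it by a single bond. Going round the central ring from the carbon with the methyl group, the atoms are C3, C1, C2, C4, N6 and N8. The methyl group therefore stands next to N8 and next to the alkene carbon C1, while the oxazole stands on the alkene carbon C2, next to the methylene carbon C4.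

In the reaction, C3-N8 and C4-N6 break, and the two nitrogens leave the ring as dinitrogen, `[N:6]#[N:8]`, with N6-N8 becoming its triple bond. In the same step, C3-C1 rises to a double bond, C2-C4 rises to a double bond, and C1-C2 drops to a single bond. The organic product is the open-chain diene `[CH2:4]=[C:2](/[CH:1]=[CH:3]/C)c1ncco1`, whose four-carbon backbone runs C3, C1, C2, C4. The methyl group remains on C3, now an alkene carbon at one end of the diene. The oxazole remains on C2, an interior carbon of the diene, and C4 is now a terminal methylene group. The stereogenic centre at C3 is gone, and the double bond at C3 is drawn in the (E) form.

This reaction's class has a card, which rests on 36 reactions of our own computing; each is, as drawn, a retro-Diels-Alder loss of dinitrogen from a 3,6-dihydropyridazine to a diene, and has a path that joins its two ends; all of them are computed here along the path that forms the new stereogenic double bond in the (E) form, start from a 3,6-dihydropyridazine with groups beside nitrogen and on the double bond, and vary in the group on a double-bond carbon of 3,6-dihydropyridazine, with a fixed methyl group on the saturated ring carbon on the far side of the double bond. A barrier counts from the minimum at the reactant end of the path; all energies are electronic, at ωB97M-V/def2-TZVP//B3LYP-D3(BJ)/def2-SVP in the gas phase. The card's median barrier is 12.3 kcal/mol, and eight of ten of its barriers lie between 11.6 kcal/mol and 12.9 kcal/mol. The card's test on itself: each member is left out in turn and given the median of the others; the mean absolute error is 0.5 kcal/mol, and 97% of the estimates lie within two kcal/mol. Made without this reaction, the estimate is 12.3 kcal/mol. Computed for this reaction itself, the barrier is 11.7 kcal/mol. This barrier lies at the lower edge of the span in which eight of ten of the card's barriers lie. The estimate came out 0.6 kcal/mol too high, a miss about as large as the card's mean error of 0.5 kcal/mol. At the saddle point, C3-N8: between 1.84 Å and 1.90 Å in eight of ten of the card's reactions, 1.87 Å by the card's estimate, 1.90 Å in the calculation; C4-N6: between 1.74 Å and 1.81 Å in eight of ten of the card's reactions, 1.78 Å by the card's estimate, 1.74 Å in the calculation. Judged by how far the bond changes have come, the transition state is early.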